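`CC(C)(C)[S@@:7](=[O:4])[S:1][CH2:5]C1CC1`

In the structures as drawn, a tert-butyl group sits on the sulfur S7 and a cyclopropyl ring on the carbon C5, with the sulfur S1 joined to both S7 and C5: `CC(C)(C)[S@@:7](=[O:4])[S:1][CH2:5]C1CC1>>CC(C)(C)[S:7][OH:4].C1CC1[CH:5]=[S:1]`. As drawn, from left to right, this step is a syn elimination of a thiosulfinate over five centres, giving a thiocarbonyl compound and a sulfenic acid.

The single molecule on the left, `CC(C)(C)[S@@:7](=[O:4])[S:1][CH2:5]C1CC1`, is the thiosulfinate: S7 carries the doubly bonded oxygen O4 and is joined to S1, and C5 is a methylene carbon, one of whose two hydrogens is here called H5. S7 is drawn as a stereocentre with a defined configuration, and that stereocentre has no counterpart on the right. Two molecules stand on the right. The first, `CC(C)(C)[S:7][OH:4]`, is the sulfenic acid, in which H5 is the hydroxyl hydrogen on O4. The second, `[S:1]=[CH:5]C1CC1`, is the thiocarbonyl compound, in which the cyclopropyl ring is attached to the thiocarbonyl carbon C5. H5-O4 is the new bond on the product side, and H5-C5 and S1-S7 are gone. C5-S1 rises to a double bond, and S7-O4 drops to a single bond. At the transition state, the reacting atoms S1, S7, O4, H5 and C5 form a ring of five atoms.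

A single level serves throughout, B3LYP-D3(BJ)/def2-SVP in the gas phase, for geometries and harmonic frequencies too; the class is one in which one molecule becomes two; the two reaction energies told here are taken between the separate, relaxed molecules of the two sides, as the product side's energy less the reactant side's; each species counts as an ideal gas at 1 atm, 298.15 K; what is called the entropy term is minus the temperature times the change of entropy: plus where entropy is lost, minus where it is gained. The correction of this step is -14.4 kcal/mol: its reaction energy is 16.1 kcal/mol in electronic energy and 1.7 kcal/mol in free energy. -12.6 kcal/mol is the entropy term by itself: splitting one molecule into two trades vibration for translation and rotation; beside the entropy term stands -1.8 kcal/mol of zero-point energy and thermal enthalpy. Class aside, over 8,900 computed steps in which one molecule becomes two, none larger than 27 non-hydrogen atoms, the median of the corrections is -15.2 kcal/mol and four in five fall between -17.1 kcal/mol and -13.4 kcal/mol; without a class to go by, the rule by the count of molecules gives the estimate: the electronic reaction energy less 15.2 kcal/mol, with a margin of 1.9 kcal/mol. The margin is too narrow for some kinds of splitting, though, which take off about 18 kcal/mol. Taken by itself, this class has 96 counted steps with a median correction of -14.2 kcal/mol, and -15.5 kcal/mol to -13.5 kcal/mol holds four in five; this step's own correction lies inside that range. The class's own rule puts the reaction energy in free energy of a further step of the class at its electronic reaction energy less 14.2 kcal/mol, margin 1.3 kcal/mol, that range's farthest reach from its median, which covers at least four in five of the counted steps; what the margin covers is the correction's spread, not the error of a reaction energy. The rule by the count of molecules, worked on this step, gives 0.9 kcal/mol where the calculation has 1.7 kcal/mol: 0.8 kcal/mol apart, inside that rule's margin of 1.9 kcal/mol. With the class known, 16.1 kcal/mol less 14.2 kcal/mol comes to 1.9 kcal/mol, which leaves 0.2 kcal/mol to the computed 1.7 kcal/mol, inside the class's margin of 1.3 kcal/mol; of the two the class's rule lands nearer.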